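`CC(=O)[N-:6]/[N+:7](C)=[N:4]/C.C/[CH:9]=[CH:3]/C`

Start with what sits on the reacting atoms in the drawing: an acetyl group on N6, a methyl group on N7, a methyl group on N4, and one methyl group plus one hydrogen on each of C9 and C3. The reaction as drawn: `CC(=O)[N-:6]/[N+:7](C)=[N:4]/C.C/[CH:9]=[CH:3]/C>>CC(=O)[N:6]1[N:7](C)[N:4](C)[C@H:9](C)[C@H:3]1C`. The step drawn here, read from left to right, is a 1,3-dipolar cycloaddition of an azimine to an alkene. The azimine `C/[N:4]=[N+:7](\C)[N-:6]C(C)=O` is an open chain of three nitrogens, N6, N7 and N4. N6 is the end with the formal negative charge, bonded directly to the carbonyl carbon of the acetyl group. N7, the middle atom, has the formal positive charge and a double bond to N4. N4 is neutral as drawn. The alkene `C/[CH:9]=[CH:3]/C` has its two methyl groups trans across the C9-C3 double bond. Two bonds form in this step: N4-C9 and N6-C3. N4-N7 drops to a single bond, and C9-C3 drops to a single bond. The product `CC(=O)[N:6]1[C@H:3](C)[C@@H:9](C)[N:4](C)[N:7]1C` is a five-membered ring of three nitrogens and two carbons, and it carries no formal charges. Its two carbons, C9 and C3, are both stereocentres. The geometries are those optimised in the gas phase, and a solvent model enters by single-point energies on them; the zero of every barrier is the separated molecules; the level is B3LYP-D3(BJ)/def2-SVP throughout, and the kind of energy is electronic. For this step the calculation gives a barrier of 11.6 kcal/mol in a conductor-like polarizable continuum model of acetonitrile and of 11.5 kcal/mol in the SMD (solvation model based on density) continuum model of acetonitrile: a change of -0.1 kcal/mol. Across the 224 steps counted in this class, the barrier shifts by a median of -0.7 kcal/mol, in eight of ten steps by -1.2 kcal/mol to -0.3 kcal/mol; this step belongs to those counted and lies above that span. If a further step of this class is in question, the class's rule gives that step's barrier in the SMD model of acetonitrile as the one in the conductor-like model of acetonitrile less 0.7 kcal/mol; the margin that goes with the estimate is 0.5 kcal/mol, the span's greatest distance from the median; the margin is as wide as the shift scatters in the class and says nothing of a model's accuracy; the margin of this class is larger than half of its median shift (0.5 kcal/mol against 0.7 kcal/mol): in eight of ten counted steps the barrier shifts the same way, by -1.2 kcal/mol at one end and -0.3 kcal/mol at the other. Taking this step as the case, 11.6 kcal/mol less 0.7 kcal/mol is 10.9 kcal/mol, beside 11.5 kcal/mol computed in the SMD model of acetonitrile, and that leaves 0.6 kcal/mol, outside the margin; the barrier in the conductor-like model of acetonitrile, left as it is, lies 0.1 kcal/mol from the value computed in the SMD model of acetonitrile: nearer than the rule's estimate. On the same geometries the more reliable ωB97M-V/def2-TZVP puts this step's gas-phase barrier 7.5 kcal/mol higher than B3LYP-D3(BJ)/def2-SVP does.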